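A: In `c1cc[c:8]([N+:3]#[C-:1])c(C2OCCO2)c1>>c1cc[c:8]([C:1]#[N:3])c(C2OCCO2)c1`, C8-C1 forms and C8-N3 breaks, and those two bonds are all that the drawing asks to change.

B: What is C8 in the reactant?

A: C8 is a carbon of the benzene ring, and in `[C-:1]#[N+:3][c:8]1ccccc1C1OCCO1` it carries an isocyano group through N3.

B: And C1?

A: C1 is the terminal atom of that group, bonded to N3 alone, with a formal negative charge on C1 and a formal positive charge on N3.

B: What does the other side look like?

A: In `[N:3]#[C:1][c:8]1ccccc1C1OCCO1` the chain reads the other way round: C8 carries C1, C1 carries N3, and N3 is the terminal atom. This is a cyano group, and the formal charges are gone.

B: So the two atoms stay bonded to each other?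

A: Yes, C1 and N3 are joined by a triple bond on both sides of the arrow, and the difference lies in which of them is attached to the ring.

B: Does the ring carbon lose anything else?

A: C8 has the same two ring neighbours in both structures, and the group it carries is the one thing that differs.

B: What stands next to it?

A: The adjacent ring carbon bears a five-membered acetal ring with two oxygens, and that ring is drawn identically in reactant and product. None of its bonds is among those that change.

B: Any hydrogen on the move?

A: No, the four hydrogens of the benzene ring and those of the acetal ring stay where they are, so reactant and product are isomers.

B: One bond made, one bond broken: how high is the saddle point between these two structures?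

A: Each number in a solvent rests on single points at the gas-phase geometries, in electronic energy at B3LYP-D3(BJ)/def2-SVP, and is set against the gas phase; the barrier is counted from the minimum at the reactant end of the path; up to 0.5 kcal/mol counts as about the same. The calculation finds a barrier of 42.2 kcal/mol in the gas phase.

B: With the conductor-like model, acetonitrile raises the barrier by 0.2 kcal/mol; toluene raises it by 0.1 kcal/mol: both count as about the same as in the gas phase.

A: With SMD, acetonitrile lowers the barrier by 0.4 kcal/mol; toluene lowers it by 0.1 kcal/mol: both count as about the same as in the gas phase.

B: For acetonitrile SMD leaves the barrier 0.6 kcal/mol below the conductor-like model's, the larger of the two gaps between the models.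

A: Charges are IAO charges.

B: The labelled atoms are C8, the ring carbon, with C1 and N3, the terminal carbon and the inner nitrogen of the isocyano group as drawn; C8-C1 forms and C8-N3 breaks.

A: At the transition state the labelled atoms bear about as much charge, signs aside, as at the reactant end of the path. Of every 100 steps computed alike whose labelled atoms bear about as much charge, signs aside, at the transition state, acetonitrile in the conductor-like model lowers the barrier in 51, leaves it about the same in 33 and raises it in 16: this step is one of the 33 with about the same barrier; in SMD acetonitrile leaves this step's barrier about the same.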